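`[CH2:2]=[S+:4][O-:1].C/[CH:6]=[CH:8]\c1ccncc1`

As drawn, both reactions start from the same molecule, `[CH2:2]=[S+:4][O-:1]`, whose chain C2, S4, O1 ends in a methylene carbon on one side and an oxygen on the other. Its partner is a cis alkene with a methyl group on C6 and, on C8, the group that varies: a 4-pyridyl group in `C/[CH:6]=[CH:8]\c1ccncc1`, a trifluoromethyl group in `C/[CH:6]=[CH:8]\C(F)(F)F`. Nothing else differs between the two reactions. Two bonds form, C2-C8 and O1-C6. C2-S4 drops to a single bond, C8-C6 drops to a single bond, and a ring of five atoms closes, giving `C[C@@H:6]1[O:1][S:4][CH2:2][C@@H:8]1c1ccncc1` and `C[C@H:6]1[O:1][S:4][CH2:2][C@H:8]1C(F)(F)F` respectively. The varied group stands directly on C8, an atom that gains a bond, and next to C6, the atom that takes up O1. Both members are followed along the endo path.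

The forecaster reasoned that the barrier would depend mostly on how well the alkene accepts electron density at the carbon attacked by C2. The trifluoromethyl group was thought to pull density only inductively. The 4-pyridyl group was thought to be an electron-poor ring in conjugation with the double bond. The forecaster expected that ring to lower the acceptor orbital more effectively and to spread the partial charge at C8. It concluded that the 4-pyridyl member would have the lower barrier and would lie below the other by a stated gap.

Unless something else is named, an energy here is an electronic energy at ωB97M-V/def2-TZVP on geometries from B3LYP-D3(BJ)/def2-SVP in the gas phase, and a barrier is counted from the separated molecules. On the order of the two members, the blind forecast that the 4-pyridyl member would have the lower barrier does not hold: the barrier in electronic energy above the separated molecules at ωB97M-V/def2-TZVP//B3LYP-D3(BJ)/def2-SVP in the gas phase for the trifluoromethyl member, 17.8 kcal/mol, is lower than that for the 4-pyridyl member, 19.1 kcal/mol. The blind forecast of 2.0 kcal/mol for the gap by which the 4-pyridyl member would lie below the other, both barriers taken in electronic energy above the separated molecules at ωB97M-V/def2-TZVP//B3LYP-D3(BJ)/def2-SVP in the gas phase, came out 3.3 kcal/mol too large. Across the exchange of the group on C8, the barrier in electronic energy above the separated molecules at ωB97M-V/def2-TZVP//B3LYP-D3(BJ)/def2-SVP in the gas phase of the 4-pyridyl member lies 1.3 kcal/mol above that of the trifluoromethyl member.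

The exchange was made on C8. The bond to ask about is C2-C8, and then O1-C6 at the neighbouring carbon. How long is each at the transition state, and how far has each come? Bond orders are Wiberg bond orders in the IAO basis, at B3LYP-D3(BJ)/def2-SVP. The two members are about the same in the C2-C8 distance, the O1-C6 distance, the mean share of their change in bond order that the two forming bonds have made and the synchronicity, all at the transition state. Within the 4-pyridyl member, C2-C8 and O1-C6 are about equally far along at the transition state of the 4-pyridyl member. Along the path, the transition state is early in both members.

What remains is where the step ends. For the two products, the reaction energy in electronic energy between the separate, relaxed molecules of the two sides at ωB97M-V/def2-TZVP//B3LYP-D3(BJ)/def2-SVP in the gas phase for the trifluoromethyl member, -38.5 kcal/mol, and that for the 4-pyridyl member, -38.2 kcal/mol, are about the same. One further pair of barriers belongs beside these: the barrier in electronic energy above the separated molecules at B3LYP-D3(BJ)/def2-SVP in the gas phase for the 4-pyridyl member, 8.2 kcal/mol, is higher than that for the trifluoromethyl member, 6.5 kcal/mol.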